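`O=[N+]([O-])c1cccc([C@H:9]2[CH:8]=[CH:1][CH2:6][S@:2](=O)[O:7]2)c1>>O=[N+]([O-])c1cccc(/[CH:9]=[CH:8]/[CH:1]=[CH2:6])c1.O=[S:2]=[O:7]`

`O=[S@:2]1[CH2:6][CH:1]=[CH:8][C@H:9](C(F)F)[O:7]1>>O=[S:2]=[O:7].FC(F)/[CH:9]=[CH:8]/[CH:1]=[CH2:6]`

Each of the two reactions drawn here, read from left to right, is a retro-hetero-Diels-Alder loss of sulfur dioxide from a sultine to a diene.

Single change: the group on C9. The 3-nitrophenyl member has a benzene ring there, joined through one ring carbon, with the nitro group on the ring carbon meta to that attachment. The difluoromethyl member has a carbon bearing one hydrogen and two fluorines there. Everything else in the two drawings is identical.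

Each reactant is a six-membered ring, running S2, O7, C9, C8, C1, C6 and back to S2. S2 also carries an exocyclic oxygen, C1 and C8 share the ring double bond, and C6 is a methylene.

Same bond changes in both members. C6-S2 breaks and C9-O7 breaks, and no new bond joins atoms that were apart. In the carbon chain, C6-C1 rises to a double bond, C8-C9 rises to a double bond, and C1-C8 drops to a single bond. O7-S2 rises to a double bond.

Where the varied group sits: directly on C9, which is one end of the breaking C9-O7 bond. C6, the carbon at the breaking C6-S2 bond, has no substituent.

Products, in each member: sulfur dioxide, made of S2, O7 and the exocyclic oxygen, plus an open-chain diene running C9, C8, C1, C6, with a methylene end at C6, the varied group on C9, and the C8-C9 double bond drawn trans.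

A gap is called only where it is larger than 1.0 kcal/mol; one set of geometries, from the gas phase, serves both media; for either member a barrier is the height above the reactant at its lowest located minimum; all barriers here are electronic energies from one level, B3LYP-D3(BJ)/def2-SVP.

The barriers in the gas phase are 15.9 kcal/mol for the 3-nitrophenyl member and 21.5 kcal/mol for the difluoromethyl member: the 3-nitrophenyl member has the lower barrier, by 5.6 kcal/mol.

In a conductor-like polarizable continuum model of toluene one finds a barrier of 15.9 kcal/mol for the 3-nitrophenyl member and of 21.9 kcal/mol for the difluoromethyl member, a gap of 6.0 kcal/mol with the 3-nitrophenyl member as the lower.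

The 3-nitrophenyl member's barrier moves by 0.0 kcal/mol from the gas phase to the conductor-like model of toluene, the difluoromethyl member's by +0.4 kcal/mol; the gap between the two, counted as the difluoromethyl member's barrier less the 3-nitrophenyl member's, changes from +5.6 kcal/mol to +6.0 kcal/mol, by 0.4 kcal/mol.

For the 289 pairs counted in this class, which 249 reactions make up, 0.3 kcal/mol is the median size of a barrier's move and 0.2 kcal/mol that of a gap's; eight of ten gaps move by 0.5 kcal/mol or less; among the 148 pairs with a called gap in the gas phase the order is the same in the conductor-like model of toluene for 138, the other way round for none and too close to call for 10; this pair is one of those counted.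

If a further pair of this class is in question, the estimate of the gap in the conductor-like model of toluene is the gap in the gas phase, to within 0.5 kcal/mol in eight cases of ten; a barrier by itself moves by 0.3 kcal/mol in the median, more than a gap (0.2 kcal/mol) but less than twice as far; these numbers are on the change of medium alone, not on how true the continuum model is.

This pair's gap moves by 0.4 kcal/mol, within the allowance of 0.5 kcal/mol; the 3-nitrophenyl member has the lower barrier in the gas phase and in the conductor-like model of toluene alike: the order holds.

How often such an estimate holds was counted on some computed cases of the class; for further cases it may hold less often.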